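Which bonds have to be made and broken, between which labelled atoms, in `CC(=O)[C:5](C)=[N+:4]=[N-:1].Cl[C:7]#[CH:2]>>CC(=O)[C@@:5]1(C)[N:4]=[N:1][C:7](Cl)=[CH:2]1`?

As drawn, from left to right, this step is a 1,3-dipolar cycloaddition of a diazo compound to an alkyne.

Two bonds have to be made, C5-C2 and N1-C7, and no bond between the reacting atoms has to be broken outright. C5-N4 drops to a single bond. C2-C7, drawn as a triple bond in the alkyne, is drawn as a double bond in the product. N4-N1 is drawn as a double bond on both sides of the arrow.

The diazo compound `CC(=O)[C:5](C)=[N+:4]=[N-:1]` is a ketone, and C5 is the carbon next to its carbonyl group. C5 carries a methyl group, an acetyl group and the diazo unit, and it bears no hydrogen. The diazo unit is the chain C5, N4, N1: N4 carries the formal positive charge, and the terminal N1 carries the formal negative charge. The alkyne `[CH:2]#[C:7]Cl` has two carbons with different substituents: C7 bears the chlorine and C2 bears the one hydrogen. Two pairings of the ends are therefore open, and the one drawn joins C5 to C2, the carbon with the hydrogen, and N1 to C7, the carbon with the chlorine. The methyl group, the acetyl group and the chlorine keep their bonds as drawn. Two molecules become one, and every atom of both reactants, the two nitrogens included, stands in the product.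

What is new in `CC(=O)[C@:5]1(C)[CH:2]=[C:7](Cl)[N:1]=[N:4]1` is a five-membered ring of C5, N4, N1, C7 and C2, with no formal charges. C5 now bears four different substituents, drawn in one definite configuration: methyl, acetyl, N4 and C2.

In this class two molecules meet at the saddle point; level, geometries and harmonic frequencies: B3LYP-D3(BJ)/def2-SVP; ideal gases, 298.15 K, 1 atm each; barriers count from the separated molecules. A Gibbs free energy of activation adds to the electronic barrier the changes in zero-point energy, thermal enthalpy and, times minus the temperature, entropy. 13.4 kcal/mol in electronic energy, 25.6 kcal/mol in free energy: a correction of +12.2 kcal/mol. Two molecules become one unit at the saddle point, so free motion turns into vibration: the entropy term alone comes to +12.2 kcal/mol. 227 reactions counted for the class: a median correction of +12.8 kcal/mol, four in five between +11.6 kcal/mol and +14.4 kcal/mol; here it lies inside that range. Among these reactions a correction of +12.8 kcal/mol brought the electronic barrier to the one in free energy, within a margin of 1.6 kcal/mol, in at least four cases in five. 13.4 kcal/mol plus 12.8 kcal/mol makes 26.2 kcal/mol; computed: 25.6 kcal/mol; the gap, 0.6 kcal/mol, lies inside the margin.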